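`N/[CH:3]=[C:8](\N)C[CH2:5][CH:9]=O`

Student: My barrier for this rearrangement comes from a single level of theory; how much does the number move when I change the level?

Tutor: Start with the ring in which the bonds change. At the saddle point the reacting atoms C3, C8, C5 and C9 form a ring of four atoms. Read the step off the labelled reaction, `N/[CH:3]=[C:8](\N)C[CH2:5][CH:9]=O>>N[CH:3]([CH:9]=O)[C:8]1(N)C[CH2:5]1`. In the reactant `N/[CH:3]=[C:8](\N)C[CH2:5][CH:9]=O`, the methylene carbon C5 carries the aldehyde carbon C9, and C3 and C8 are the two carbons of the double bond, each bearing an amino group. C5-C9 breaks. C5-C8 forms, and with the unlabelled methylene between C8 and C5 this closes the three-membered carbon ring of the product `N[CH:3]([CH:9]=O)[C:8]1(N)C[CH2:5]1`. C9-C3 forms, so the aldehyde group ends up on C3. C8-C3 drops to a single bond.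

The saddle point and the minima on both sides of it were optimised at B3LYP-D3(BJ)/def2-SVP, and every other level is a single point on those structures. Before any energy, the convention: unless something else is named, an energy here is an electronic energy at B3LYP-D3(BJ)/def2-SVP in the gas phase, and a barrier is counted from the minimum at the reactant end of the path.

Two questions are open. What does each change of level do to the climb? And how high is the barrier at each level?

The shifts come ahead of the heights, and I take the levels by their names, beginning with the closest relative of the geometry's own level. The calculation gives that going from B3LYP-D3(BJ)/def2-SVP to B3LYP/def2-SVP//B3LYP-D3(BJ)/def2-SVP, in electronic energy in the gas phase, raises the barrier, counted from the minimum at the reactant end of the path, by 1.5 kcal/mol. For the next level, going from B3LYP-D3(BJ)/def2-SVP to M06-2X/def2-TZVP//B3LYP-D3(BJ)/def2-SVP, in electronic energy in the gas phase, raises the barrier, counted from the minimum at the reactant end of the path, by 3.6 kcal/mol. For the remaining one, going from B3LYP-D3(BJ)/def2-SVP to ωB97M-V/def2-TZVP//B3LYP-D3(BJ)/def2-SVP, in electronic energy in the gas phase, raises the barrier, counted from the minimum at the reactant end of the path, by 2.9 kcal/mol.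

Now the heights themselves, in the same order of levels. According to the calculations, the barrier in electronic energy above the minimum at the reactant end of the path in the gas phase, always with the saddle point and the minima on both sides as optimised at B3LYP-D3(BJ)/def2-SVP, comes to 49.9 kcal/mol at B3LYP-D3(BJ)/def2-SVP, 51.4 kcal/mol at B3LYP/def2-SVP, 53.4 kcal/mol at M06-2X/def2-TZVP and 52.8 kcal/mol at ωB97M-V/def2-TZVP.

The reaction energies are a separate matter, and they go through the same sequence. At the geometry's own level the calculation gives an 11.5 kcal/mol reaction energy in electronic energy between the minima at the two ends of the path at B3LYP-D3(BJ)/def2-SVP in the gas phase. Next comes a 12.3 kcal/mol reaction energy in electronic energy between the minima at the two ends of the path at B3LYP/def2-SVP//B3LYP-D3(BJ)/def2-SVP in the gas phase. Then the calculation gives an 8.0 kcal/mol reaction energy in electronic energy between the minima at the two ends of the path at M06-2X/def2-TZVP//B3LYP-D3(BJ)/def2-SVP in the gas phase. The sequence closes with a 9.0 kcal/mol reaction energy in electronic energy between the minima at the two ends of the path at ωB97M-V/def2-TZVP//B3LYP-D3(BJ)/def2-SVP in the gas phase.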